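`N#Cc1cccc(-c2cccc([C:8]3=[CH:5][C:3](=[O:1])[C:4](=[O:10])[O:7]3)c2)c1`

A: C8 carries an aryl group that ends in a cyano group, and C5 beside it carries one hydrogen. C3 and C4 are neighbouring carbonyl carbons, with O1 on C3 and O10 on C4. O7 joins C4 to C8. The drawn ring has five atoms.

B: And the step as drawn?

A: It is `N#Cc1cccc(-c2cccc([C:8]3=[CH:5][C:3](=[O:1])[C:4](=[O:10])[O:7]3)c2)c1>>N#Cc1cccc(-c2cccc([C:8]([CH:5]=[C:3]=[O:1])=[O:7])c2)c1.[C-:4]#[O+:10]`.

B: Which bonds change?

A: O7-C4 breaks and C4-C3 breaks, so C4 departs with O10 as carbon monoxide. C5-C8 drops to a single bond, O7-C8 rises to a double bond, C3-C5 rises to a double bond, and C4-O10 rises to a triple bond. The step drawn here, read from left to right, is a loss of carbon monoxide from a furan-2,3-dione to an alpha-oxoketene.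

B: How high should the climb be, judging from the structures alone?

A: The forecaster reasoned that both bonds to C4 would break at once at a single saddle point. It reasoned that the aryl group on C8 should stabilize reactant and product to a similar degree. It thought the remote cyano group would ease the barrier slightly at most. The forecaster expected a barrier that stays accessible.

B: And the balance between the two sides?

A: The forecaster reasoned that the strong triple bond of carbon monoxide would be offset by a high-energy ketene. It thought the ring would release little on opening. The step should then cost energy on balance.

B: Now the calculation.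

A: Barriers are counted from the reactant at its lowest located minimum; unless something else is named they are given in electronic energy, in the gas phase, at ωB97M-V/def2-TZVP//B3LYP-D3(BJ)/def2-SVP. The calculation finds a barrier in electronic energy above the reactant at its lowest located minimum at ωB97M-V/def2-TZVP//B3LYP-D3(BJ)/def2-SVP in the gas phase that comes to 27.8 kcal/mol. The blind forecast of 33.0 kcal/mol for the barrier in electronic energy above the reactant at its lowest located minimum at ωB97M-V/def2-TZVP//B3LYP-D3(BJ)/def2-SVP in the gas phase lies 5.2 kcal/mol over the calculated value.

B: What does zero-point energy do to that?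

A: That correction gives a barrier in electronic energy with zero-point energy above the reactant at its lowest located minimum at ωB97M-V/def2-TZVP//B3LYP-D3(BJ)/def2-SVP in the gas phase that comes to 25.1 kcal/mol.

B: Enthalpy?

A: Next comes a barrier in enthalpy above the reactant at its lowest located minimum at ωB97M-V/def2-TZVP//B3LYP-D3(BJ)/def2-SVP in the gas phase that comes to 25.8 kcal/mol.

B: And free energy?

A: The harmonic treatment yields a barrier in free energy (harmonic, 1 atm) above the reactant at its lowest located minimum at ωB97M-V/def2-TZVP//B3LYP-D3(BJ)/def2-SVP in the gas phase that comes to 23.6 kcal/mol. Grimme's treatment of the low modes yields a barrier in free energy (low modes after Grimme, 1 atm) above the reactant at its lowest located minimum at ωB97M-V/def2-TZVP//B3LYP-D3(BJ)/def2-SVP in the gas phase that comes to 24.1 kcal/mol.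

B: What does the standard state mean?

A: The standard state is the reference concentration or pressure at which each species enters a free energy; for dissolved species it is a fixed concentration. The molar choice gives a barrier in free energy (harmonic, 1 M) above the reactant at its lowest located minimum at ωB97M-V/def2-TZVP//B3LYP-D3(BJ)/def2-SVP in the gas phase that comes to 23.6 kcal/mol. With Grimme's low modes it gives a barrier in free energy (low modes after Grimme, 1 M) above the reactant at its lowest located minimum at ωB97M-V/def2-TZVP//B3LYP-D3(BJ)/def2-SVP in the gas phase that comes to 24.1 kcal/mol.

B: Is there a second zero for the count?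

A: The reactant end of the path offers one, with a barrier in electronic energy above the minimum at the reactant end of the path at ωB97M-V/def2-TZVP//B3LYP-D3(BJ)/def2-SVP in the gas phase that comes to 27.8 kcal/mol.

B: Where does the step lead?

A: The path shows a reaction energy of 11.9 kcal/mol in electronic energy between the minima at the two ends of the path at ωB97M-V/def2-TZVP//B3LYP-D3(BJ)/def2-SVP in the gas phase. It also shows a reaction energy of 18.7 kcal/mol in electronic energy between the minima at the two ends of the path at B3LYP-D3(BJ)/def2-SVP in the gas phase. The step shows a reaction energy of 13.8 kcal/mol in electronic energy between the separate, relaxed molecules of the two sides at ωB97M-V/def2-TZVP//B3LYP-D3(BJ)/def2-SVP in the gas phase. The blind forecast of 8.0 kcal/mol for the reaction energy in electronic energy between the separate, relaxed molecules of the two sides at ωB97M-V/def2-TZVP//B3LYP-D3(BJ)/def2-SVP in the gas phase lies 5.8 kcal/mol under the calculated value.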